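The question: for the step `Clc1cc(Cl)c[n:8]c1.Clc1ccc([C:1](=[O:6])[O:2][OH:5])cc1>>Clc1cc(Cl)c[n+:8]([O-:5])c1.Clc1ccc([C:1]([OH:6])=[O:2])cc1`, how high is the barrier, how long are the changing bonds at the transition state, and where along the path does that transition state stand?

The forecaster thought first of the lone pair on N8, which should attack O5, with O5-O2 breaking and H5 passing from O5 to O6. The forecaster pictured one arrangement in which all of this would happen at once. The forecaster reasoned that the two chlorine atoms on the pyridine ring would withdraw electron density and make N8 a weaker nucleophile than an unsubstituted pyridine nitrogen. That deactivation should raise the barrier. The forecaster assumed that the gas phase would offer no solvent to stabilize a polarized transition state. The forecaster expected the forming N8-O5 bond to be extended at the transition state. The peroxide bond O5-O2 should be stretched beyond its resting length. The forecaster concluded that a weak bond breaking, a strong bond forming and a deactivated nucleophile would put the transition state at the centre of the path.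

As drawn, from left to right, this step is an oxidation of a pyridine at nitrogen to its N-oxide by a peracid.

Partner A is `Clc1c[n:8]cc(Cl)c1`, which bears N8, and partner B is `[O:6]=[C:1]([O:2][OH:5])c1ccc(Cl)cc1`, which bears C1, O2, O5, O6 and H5. In partner B, O5 carries H5 and is joined to O2, and O2 is joined to C1, which also bears O6 as a carbonyl oxygen. N8 is the ring nitrogen of partner A, and each of its two chlorine atoms stands on a ring carbon. As drawn, N8-O5 and H5-O6 form, while O5-H5 and O5-O2 break.

Now the computed path. The path has a single stage, and its saddle point has a single imaginary frequency of 425i cm-1. Of the stretching of the four forming and breaking bonds in the imaginary mode, O5-O2 makes up 48%. Of the stretching of the four forming and breaking bonds in the imaginary mode, N8-O5 makes up 45%.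

Take the peroxide bond: the path opens with O5-O2 at 1.42 Å at the reactant end of the path, and the saddle point has O5-O2 at 1.89 Å at the transition state. The forecast of 1.88 Å for O5-O2 is 0.01 Å shorter than the calculated value and counts as a hit. On the nitrogen side, the path ends with N8-O5 at 1.28 Å at the product end of the path, and the optimised saddle point has N8-O5 at 1.80 Å at the transition state. The forecast of 1.95 Å for N8-O5 is 0.15 Å longer than the calculated value and counts as a hit. For the proton, the path opens with O5-H5 at 1.00 Å at the reactant end of the path. H5-O6 at the transition state, 1.57 Å, is longer than O5-H5, 1.02 Å.

Now the climb. The setting, unless another is named: free energy (harmonic, 1 atm), ωB97M-V/def2-TZVP//B3LYP-D3(BJ)/def2-SVP, the gas phase, with a barrier measured from the complex of the two partners. On the cost of distortion, the calculation finds that the electronic distortion energy of partner A at B3LYP-D3(BJ)/def2-SVP in the gas phase, 1.1 kcal/mol, is smaller than that of partner B, 33.5 kcal/mol. Turning to the computed free energy, with the saddle point and the minima on both sides kept as optimised at B3LYP-D3(BJ)/def2-SVP, the barrier in free energy (harmonic, 1 atm) above the complex of the two partners in the gas phase comes to 25.6 kcal/mol at B3LYP-D3(BJ)/def2-SVP, 23.5 kcal/mol at B3LYP/6-31G(d), 34.4 kcal/mol at M06-2X/6-311+G(d,p), 32.7 kcal/mol at ωB97X-D/def2-SVP and 31.0 kcal/mol at ωB97M-V/def2-TZVP. The blind forecast of 22.0 kcal/mol for the barrier in free energy (harmonic, 1 atm) above the complex of the two partners at ωB97M-V/def2-TZVP//B3LYP-D3(BJ)/def2-SVP in the gas phase lies 9.0 kcal/mol under the calculated value. The whole step comes to a -25.8 kcal/mol reaction energy in free energy (harmonic, 1 atm) between the minima at the two ends of the path at ωB97M-V/def2-TZVP//B3LYP-D3(BJ)/def2-SVP in the gas phase.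

There remains the position of the transition state. By bond order is meant the Wiberg bond order in the IAO basis, by charge the IAO charge, at B3LYP-D3(BJ)/def2-SVP. On the ring nitrogen, the charge runs from -0.22 e on N8 at the reactant end of the path to -0.01 e on N8 at the transition state. At the far end of the peroxide bond, the charge runs from -0.18 e on O2 at the reactant end of the path to -0.40 e on O2 at the transition state.

How far have the four bonds come? O5-O2 stands at 55% of its change in bond order. N8-O5 stands at 38% of its change in bond order. H5-O6 stands at 26% of its change in bond order. O5-H5 stands at 5% of its change in bond order. The saddle point has a synchronicity of 0.67 at the transition state. On average the four forming and breaking bonds stand at 31% of their change in bond order at the transition state. The blind forecast that the transition state would be central does not hold: this is an early transition state.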